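Groups sit on all four reacting atoms of the single molecule that enters this step: `[H]/N=[CH:4]\[CH:2](N)[N:3](C)[C:8](=O)O>>C/[N:3]=[CH:2]/N.[H]/N=[CH:4]\[C:8](=O)O`. This step is classed by the bonds that change in it: a carbon-carbon bond forms, a carbon-carbon bond breaks, a carbon-nitrogen bond breaks and a carbon-nitrogen single bond becomes a double bond; the other members are steps that start from one molecule, taken from two public data sets and computed anew, that share this pattern. Of a structure only the changing bonds, and which of them have an atom in common, decide on membership; 10 non-hydrogen atoms is the largest member's size.

What stands on each reacting atom of the reactant? C2 is a saturated carbon with one hydrogen, an amino group, N3 and C4. N3 is a tertiary nitrogen, bonded to C2, to C8 and to a methyl group. C8 is the carbon of a carboxyl group, which makes the reactant a carbamic acid at N3. C4 is an imine carbon with one hydrogen, double-bonded to a nitrogen that bears a hydrogen, and singly bonded to C2.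

Which bonds change between these atoms? C2-C4 breaks and N3-C8 breaks. C8-C4 forms, and C2-N3 rises to a double bond. Two bonds break and one forms in the same step. At the saddle point, C2, N3, C8 and C4 form a ring of four atoms.

What is new in the two products? One is a formamidine: C2 bears the amino group and one hydrogen and is double-bonded to N3, which bears the methyl group. The other is an imino acid: the new bond C8-C4 joins the carboxyl carbon to the imine carbon, and C4 now bears the carboxyl group.

One level throughout, B3LYP-D3(BJ)/def2-SVP, geometries and harmonic frequencies included; 298.15 K, an ideal gas at 1 atm; in this class one molecule passes through the saddle point; each barrier is taken from the minimum at the reactant end of the path. The Gibbs free energy of activation is the electronic barrier plus the changes in zero-point energy and thermal enthalpy, plus the entropy term, which is minus the temperature times the change in entropy. -2.6 kcal/mol: that is the correction of this step, whose barrier is 77.7 kcal/mol in electronic energy and 75.1 kcal/mol in free energy. Four in five of 151 counted steps of the class show a correction from -4.1 kcal/mol to -1.5 kcal/mol, median -3.0 kcal/mol; this step's correction lies inside that range. Taking 3.0 kcal/mol off the electronic barrier of each of these steps gave the one in free energy to within 1.5 kcal/mol in at least four cases in five: the margin to keep. 77.7 kcal/mol less 3.0 kcal/mol leaves 74.7 kcal/mol; computed: 75.1 kcal/mol; the gap, 0.4 kcal/mol, lies inside the margin.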